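How far along its path does the saddle point of this step lie, and where does it stand among the steps of its class? At the reactant end of the path, before any bond has started to change, two separate molecules are present, and the whole step as drawn is `Clc1ccc([C:8]([CH:10]=[C:4]=[O:9])=[O:3])cc1.[CH:7]#[CH:2]>>Clc1ccc(-[c:8]2[cH:10][c:4](=[O:9])[cH:2][cH:7][o:3]2)cc1`. The step drawn here, read from left to right, is a [4+2] cycloaddition of an alpha-oxoketene with an alkyne to a 4H-pyran-4-one.

The first molecule, `[O:9]=[C:4]=[CH:10][C:8](=[O:3])c1ccc(Cl)cc1`, is the alpha-oxoketene. Its chain starts at C8, which carries the carbonyl oxygen O3. From C8 it runs to C10, which carries one hydrogen, and on to C4, the ketene carbon, which carries O9. The remaining group on C8 is a phenyl ring with a chlorine para to the point of attachment. C10 thus stands between the two carbons that bear oxygen. The second molecule, `[CH:7]#[CH:2]`, is the alkyne: C7 and C2 are joined by a triple bond, and each bears one hydrogen and no other group.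

Two bonds form, and each joins one molecule to the other. O3-C7 forms between the carbonyl oxygen and one alkyne carbon. C4-C2 forms between the ketene carbon and the other alkyne carbon. No bond breaks as drawn. Within the old chain the drawn bonds shift: O3-C8 drops to a single bond, C8-C10 rises to a double bond, and C10-C4 drops to a single bond. In the former alkyne, C7-C2 drops to a double bond.

The product, `[O:9]=[c:4]1[cH:2][cH:7][o:3][c:8](-c2ccc(Cl)cc2)[cH:10]1`, holds a six-membered ring that runs through O3, C8, C10, C4, C2 and C7, with O3 as its one ring oxygen. O9 stands on C4 outside this ring. The chlorinated phenyl group stays on C8, next to O3, and the hydrogens stay on C10, C2 and C7. None of the bonds of the chlorinated phenyl ring is among those that change.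

How far have O3-C7 and C4-C2 come at the saddle point?

At B3LYP-D3(BJ)/def2-SVP in the gas phase: electronic energies, counted from the complex of the two partners; a bond's progress is the share made of its change in Wiberg bond order between the path's two ends. 20.0 kcal/mol is the barrier, -58.9 kcal/mol the reaction energy. The saddle point in numbers: O3-C7 2.18 Å (bond order 0.19) and C4-C2 2.08 Å (bond order 0.33). 24%: so far, on the mean, the two forming bonds have come at the saddle point; over 286 steps of the class, computed alike, the median is 24%, and the middle eight tenths run from 15% to 27%: this step lies inside that span. Cut in two at their median reaction energy, -58.4 kcal/mol, these steps part so: the more downhill half has its saddle points at a median of 23%, the other half at 25%: in this class the bonds have come less far at the saddle points of the more downhill steps; this step is of the more downhill half. The 159 classes computed alike, cut in three by their median reaction energies: in the most downhill third (-108.0 kcal/mol to -34.6 kcal/mol) the classes' saddle points lie at a median of 26%, in the middle third at 39%, in the third at the uphill end (-9.5 kcal/mol to +38.3 kcal/mol) at 51%; this step's class, at -58.4 kcal/mol, is of the first third; for related steps textbooks know this direction, the more downhill the earlier the saddle point, as the Hammond postulate. Of every 100 steps of this step's class 0 have the bond in O3-C7's place further along at the saddle point, 66 the one in C4-C2's place, and in 34 the two are level or no call can be made; for this step no call can be made. Within 9 points of the median of this step's class: there lie eight of ten or more of its steps, and so much a next step of the class has to allow for; less far the more downhill that next step is.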